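Take the step `C[C:2]1=[CH:1]C[C:9](O)=[CH:4]C1>>C[C@:2]12C[C@H:4]1[C@@:9]1(O)C[C@H:1]12` and look at what sits on its reacting atoms: C2 carries a methyl group, C9 carries a hydroxyl group, and C1 and C4 each carry one hydrogen. The steps of one class all share one pattern of changing bonds between the same elements; in this step two carbon-carbon bonds form and two carbon-carbon double bonds become single bonds; the members are steps that start from one molecule, taken from a public data set and computed anew. The class takes in which changing bonds share an atom and leaves out all else in a structure; in size the members go up to 9 non-hydrogen atoms. What is the reactant? It is one six-membered carbon ring with two double bonds, C2-C1 and C9-C4. Two methylene groups complete that ring: one links C1 to C9, and the other links C4 to C2. Which bonds change? C9-C1 forms across the first methylene group, and C2-C4 forms across the second. C9-C4 drops to a single bond, and C2-C1 drops to a single bond. What is new in the product? It has two three-membered rings: one is made of C9, C1 and the methylene carbon between them, the other of C2, C4 and theirs, and the bonds C9-C4 and C2-C1 join the two rings. C2 now bears its methyl group and three ring carbons, C9 its hydroxyl group and three ring carbons, and C1 and C4 one hydrogen and three ring carbons each. Both barriers are electronic energies in the gas phase, counted from the minimum at the reactant end of the path, on geometries from B3LYP-D3(BJ)/def2-SVP. The barrier of this step: 92.7 kcal/mol at B3LYP-D3(BJ)/def2-SVP; 88.7 kcal/mol at ωB97M-V/def2-TZVP; the move, -4.0 kcal/mol. Its class, 53 steps computed alike, has a median of +0.1 kcal/mol for that change, with eight of ten from -5.1 kcal/mol to +2.6 kcal/mol: this step lies inside that span. The class's median move is small, +0.1 kcal/mol, so it is the allowance that counts; the barrier at ωB97M-V/def2-TZVP of a next step computed alike is estimated by its barrier at B3LYP-D3(BJ)/def2-SVP with the class's median added, give or take 5.2 kcal/mol: of the steps counted, eight of ten or more bear that out. With nothing added this step's barriers at B3LYP-D3(BJ)/def2-SVP and at ωB97M-V/def2-TZVP lie 4.0 kcal/mol apart; with the median added the sum reads 92.8 kcal/mol and misses by 4.1 kcal/mol: within the allowance; on this step the median added makes the miss larger, not smaller. This step is itself among the 53 steps counted.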